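Let us begin with the frontier orbitals of the two molecules in this reaction, drawn here for you: `[CH:6]#[N+:3][S-:7].CC[C:5](C(C)(C)C)=[O:1]>>CC[C@:5]1(C(C)(C)C)[S:7][N:3]=[CH:6][O:1]1`. Partner A is `[CH:6]#[N+:3][S-:7]`, which bears N3, C6 and S7, and partner B is `CC[C:5](=[O:1])C(C)(C)C`, which bears O1 and C5. In the calculation you find the HOMO of partner A at -6.3 eV at B3LYP-D3(BJ)/def2-SVP and the LUMO of partner A at -0.7 eV at B3LYP-D3(BJ)/def2-SVP. Opposite them stand the HOMO of partner B at -6.6 eV at B3LYP-D3(BJ)/def2-SVP and the LUMO of partner B at -0.4 eV at B3LYP-D3(BJ)/def2-SVP. Now pair each filled frontier orbital with the empty one on the other molecule: the gap from the HOMO of partner A to the LUMO of partner B at B3LYP-D3(BJ)/def2-SVP, 5.9 eV, and the gap from the HOMO of partner B to the LUMO of partner A at B3LYP-D3(BJ)/def2-SVP, 6.0 eV, are about the same.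

As drawn, from left to right, this step is a 1,3-dipolar cycloaddition of a nitrile sulfide to a carbonyl group.

What has to happen in the structures? Read them from left to right. Two bonds form, C6-O1 and S7-C5. O1-C5 drops to a single bond, and C6-N3 is drawn triple on the left and double on the right. Look next at the neighbours of the reacting atoms. C5 carries an ethyl group and a tert-butyl group, C6 carries a hydrogen, and N3 stands between C6 and S7 with its formal positive charge. The product holds a five-membered ring.

That leaves you with some open questions. How long are the new bonds at the saddle point? Which of them has come further there? Does charge move from one molecule to the other, and how high is the climb?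

Take the lengths. The optimised saddle point has C6-O1 at 1.89 Å and S7-C5 at 2.74 Å at the transition state, and it carries a single imaginary frequency of 395i cm-1. Set beside that the finished ring, with C6-O1 measuring 1.35 Å at the product end of the path and S7-C5 measuring 1.90 Å.

How far has each bond come? Bond orders are Wiberg bond orders in the IAO basis and charges are IAO charges, at B3LYP-D3(BJ)/def2-SVP. The saddle point shows a C6-O1 bond order of 0.35 at the transition state and an S7-C5 bond order of 0.29. C6-O1 has made 33% of its change in bond order, and S7-C5 has made 31% of its change in bond order. At the transition state, C6-O1 and S7-C5 are about equally far along.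

And the two bonds that were multiple in the drawing? Here you read a C6-N3 bond order of 2.27 at the transition state and an O1-C5 bond order of 1.51.

Where does this point lie between the two ends? The transition state is early, and the path has a single stage.

Which partner gives electrons? Partner A has given up 0.03 e of charge at the transition state, and partner B has taken up 0.03 e of charge at the transition state.

Now you can ask about energy. What follows is electronic energy at M06-2X/def2-TZVP on geometries from B3LYP-D3(BJ)/def2-SVP in the gas phase wherever nothing else is named, with each barrier counted from the complex of the two partners. For the climb, the calculation gives a barrier in electronic energy above the complex of the two partners at M06-2X/def2-TZVP//B3LYP-D3(BJ)/def2-SVP in the gas phase that comes to 15.8 kcal/mol.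

And where does the step end? You arrive at a reaction energy of -28.7 kcal/mol in electronic energy between the minima at the two ends of the path at M06-2X/def2-TZVP//B3LYP-D3(BJ)/def2-SVP in the gas phase.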